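Student: If somebody looks only at the drawn structures of this substitution, how close can they come to the barrier and to the shape of the saddle point?

Let us begin with what the forecaster could see. It had the two drawn reactants, the two drawn products, the list of bonds that change, and the method and medium in which the answer would be given. It had no energy, no optimised geometry, no charge. The reaction as drawn is `CC[S-:9].C[CH2:6][Br:4]>>CC[S:9][CH2:6]C.[Br-:4]`. To fix the names, partner A is `CC[S-:9]`, which bears S9, and partner B is `C[CH2:6][Br:4]`, which bears Br4 and C6. S9 carries a formal negative charge and sits at the end of an ethyl chain. C6 is a methylene carbon that bears one methyl group and Br4. Two things must happen: S9-C6 forms, and C6-Br4 breaks, leaving a thioether and a free bromide ion.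

From there the forecaster reasoned in three moves. It thought of the sulfur anion as a soft and polarizable attacker and of bromide on a primary carbon as a willing leaving group, so it expected the two bond changes to be well coupled. The forecaster argued that the methyl group on C6 and the ethyl group on sulfur would alter this picture only slightly. On the energy, the forecaster reasoned that a polar medium should stabilise the concentrated charge of the separated anion more than the spread-out charge at the saddle point, so the barrier should come out moderate rather than tiny. On the geometry, the forecaster pictured a rather symmetric arrangement around C6, and it expected the breaking bond to be stretched noticeably beyond its normal length. The forming bond should, in the forecaster's view, still be long and stand at the same distance as the breaking one. The forecaster concluded that the transition state should be central, since it thought the energy released and the good stabilisation of the leaving group would balance.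

Now to the calculation, taking geometry before energy. As to the course of the reaction, the path runs in one stage. The bond to the leaving group starts with C6-Br4 measuring 2.00 Å at the reactant end of the path. At the saddle point the optimised structure has C6-Br4 measuring 2.40 Å at the transition state. On this distance, the forecast of 2.45 Å for C6-Br4 was 0.05 Å too long, which counts as a hit. The other distance to look at is the one to sulfur, and the same structure shows S9-C6 measuring 2.77 Å. The forecast of 2.45 Å for S9-C6 was 0.32 Å too short. For scale, the finished bond appears as S9-C6 measuring 1.84 Å at the product end of the path.

Lengths alone do not tell how much bonding has changed, and for that we need a definition: by bond order is meant the Wiberg bond order in the IAO basis, by charge the IAO charge, at B3LYP-D3(BJ)/ma-def2-SVP (with p functions on hydrogen). With it, the saddle point has an S9-C6 bond order of 0.31 at the transition state and a C6-Br4 bond order of 0.53. Expressed as progress, S9-C6 has made 30% of its change in bond order, and C6-Br4 has made 44% of its change in bond order. For the pair, on average the two forming and breaking bonds stand at 37% of their change in bond order. Concerning where the saddle point lies along the path, the blind forecast that the transition state would be central does not hold: this is an early transition state.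

The charges can be followed from start to saddle point in the same way. Sulfur goes from -0.89 e on S9 at the reactant end of the path to -0.68 e on S9 at the transition state. Bromine goes from -0.16 e on Br4 at the reactant end of the path to -0.56 e on Br4 at the transition state. Counted by molecule, partner A has given up 0.27 e of charge at the transition state.

That leaves the energies, and here a convention must be set once: the level is ωB97M-V/def2-TZVP//B3LYP-D3(BJ)/ma-def2-SVP (with p functions on hydrogen) in a conductor-like polarizable continuum model of acetonitrile and the energies are given in electronic energy, unless something else is named; a barrier is counted from the separated molecules; the geometries were optimised in that medium too. Between the two sides the computation yields a reaction energy of -39.4 kcal/mol in electronic energy between the separate, relaxed molecules of the two sides at ωB97M-V/def2-TZVP//B3LYP-D3(BJ)/ma-def2-SVP (with p functions on hydrogen) in a conductor-like polarizable continuum model of acetonitrile. The climb to the saddle point comes out as a barrier of 10.5 kcal/mol in electronic energy above the separated molecules at ωB97M-V/def2-TZVP//B3LYP-D3(BJ)/ma-def2-SVP (with p functions on hydrogen) in a conductor-like polarizable continuum model of acetonitrile. As for that height, the blind forecast of 12.0 kcal/mol for the barrier in electronic energy above the separated molecules at ωB97M-V/def2-TZVP//B3LYP-D3(BJ)/ma-def2-SVP (with p functions on hydrogen) in a conductor-like polarizable continuum model of acetonitrile was 1.5 kcal/mol too high, which counts as a hit.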